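What is the barrier for closing this diazo compound into a ring, and which number should I quote for it?

Start with the drawing: `C[C:8](=[CH2:3])[C:9](C1CCC1)=[N+:5]=[N-:6]>>C[C:8]1=[C:9](C2CCC2)[N:5]=[N:6][CH2:3]1`. C9 bears the diazo group, with N5 attached to C9 and N6 at its end, and C9 also bears a cyclobutyl group. Its neighbour C8 bears a methyl group and is double-bonded to C3, a methylene end with no substituent. The product holds a five-membered ring. C3-N6 forms, C3-C8 drops to a single bond, C9-N5 drops to a single bond, and C8-C9 rises to a double bond. As drawn, from left to right, this step is a 1,5-electrocyclisation of a vinyldiazo compound to a 3H-pyrazole.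

How hard should that be? The forecaster reasoned that the closure should be easy for a good dipole like the diazo group. It expected that the vinyl group would need only a rotation to reach N6. An unsubstituted C3 should help at the forming bond. The forecaster judged that the methyl group on C8 would assist the attack of N6 slightly. It reasoned that the cyclobutyl group would stabilise the diazo carbon in the reactant and would push the barrier up a little. For the whole step, the forecaster reasoned that a high-energy diazo linkage would give way to a stronger sigma bond. It expected the ring to cost little and the step to run downhill.

Now to your second question: one saddle point can be quoted as several numbers, all of them correct. So we fix the terms first. Barriers are counted from the reactant at its lowest located minimum; unless something else is named they are given in electronic energy, in the gas phase, at ωB97M-V/def2-TZVP//B3LYP-D3(BJ)/def2-SVP. On those terms the calculation arrives at a barrier in electronic energy above the reactant at its lowest located minimum at ωB97M-V/def2-TZVP//B3LYP-D3(BJ)/def2-SVP in the gas phase that comes to 25.6 kcal/mol. The blind forecast of 16.0 kcal/mol for the barrier in electronic energy above the reactant at its lowest located minimum at ωB97M-V/def2-TZVP//B3LYP-D3(BJ)/def2-SVP in the gas phase lies 9.6 kcal/mol under the calculated value.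

The same geometries can then be scored at other levels. With the saddle point and the minima on both sides kept as optimised at B3LYP-D3(BJ)/def2-SVP, the barrier in electronic energy above the reactant at its lowest located minimum in the gas phase comes to 25.1 kcal/mol at B3LYP-D3(BJ)/def2-SVP, 23.7 kcal/mol at B3LYP-D3(BJ)/6-31G(d), 28.3 kcal/mol at M06-2X/6-311+G(d,p), 27.7 kcal/mol at M06-2X/6-31G(d) and 25.6 kcal/mol at ωB97M-V/def2-TZVP. Each of these can be read as a shift. First, set against B3LYP-D3(BJ)/def2-SVP, B3LYP-D3(BJ)/6-31G(d)//B3LYP-D3(BJ)/def2-SVP lowers the barrier, counted from the reactant at its lowest located minimum, by 1.4 kcal/mol, both in electronic energy in the gas phase. Next, set against B3LYP-D3(BJ)/def2-SVP, M06-2X/6-31G(d)//B3LYP-D3(BJ)/def2-SVP raises the barrier, counted from the reactant at its lowest located minimum, by 2.6 kcal/mol, both in electronic energy in the gas phase. Lastly, set against B3LYP-D3(BJ)/def2-SVP, M06-2X/6-311+G(d,p)//B3LYP-D3(BJ)/def2-SVP raises the barrier, counted from the reactant at its lowest located minimum, by 3.2 kcal/mol, both in electronic energy in the gas phase.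

That leaves where the step leads. The path ends with a reaction energy in electronic energy between the minima at the two ends of the path at ωB97M-V/def2-TZVP//B3LYP-D3(BJ)/def2-SVP in the gas phase that comes to -17.9 kcal/mol. The path also shows a reaction energy in electronic energy between the minima at the two ends of the path at B3LYP-D3(BJ)/def2-SVP in the gas phase that comes to -11.8 kcal/mol. Next comes a reaction energy in electronic energy between the separate, relaxed molecules of the two sides at ωB97M-V/def2-TZVP//B3LYP-D3(BJ)/def2-SVP in the gas phase that comes to -16.3 kcal/mol. The blind forecast of -25.0 kcal/mol for the reaction energy in electronic energy between the separate, relaxed molecules of the two sides at ωB97M-V/def2-TZVP//B3LYP-D3(BJ)/def2-SVP in the gas phase lies 8.7 kcal/mol under the calculated value.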